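How do I read this step from its structures, and what am I to make of its barrier?

Begin with the two ends of the chain in the reaction as drawn, `CO/[CH:5]=[CH:9]/[CH:4]=[CH:3]\[CH:7]=[CH:10]/[CH2:1]C(F)(F)F>>CO[CH2:5]\[CH:9]=[CH:4]/[CH:3]=[CH:7]\[CH:10]=[CH:1]\C(F)(F)F`. C5 carries a methoxy group through oxygen and one hydrogen. C1 carries a trifluoromethyl group and two hydrogens, and one of those two is named H1.

The step drawn here, read from left to right, is a [1,7]-sigmatropic hydrogen shift.

The reactant is an open-chain triene with no ring. Seven carbons run in a line from C5 through C9, C4, C3, C7 and C10 to C1. Its three double bonds are C5-C9, C3-C4 and C7-C10, and they alternate with single bonds along the line. C5-C9 is drawn trans, while C3-C4 and C7-C10 are drawn cis. C1 is the one carbon of the line that stands in no double bond, and C5, at the other end, stands in one.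

Now follow the hydrogen. The H1-C1 bond breaks, and a new H1-C5 bond forms at the other end of the line. All six carbon-carbon bonds between C1 and C5 change their order in the same step. C1-C10, C7-C3 and C4-C9 each rise to a double bond. C10-C7, C3-C4 and C9-C5 each drop to a single bond.

The product, `CO[CH2:5]\[CH:9]=[CH:4]/[CH:3]=[CH:7]\[CH:10]=[CH:1]\C(F)(F)F`, is again an open-chain triene. Its C5 now bears the methoxy group and two hydrogens and stands in no double bond, while its C1 bears the trifluoromethyl group and one hydrogen and stands in a double bond, drawn trans.

Barriers from the reactant at its lowest located minimum, in electronic energy, in the gas phase, on geometries optimised at B3LYP-D3(BJ)/def2-SVP. 29.5 kcal/mol at B3LYP/def2-SVP, 26.5 kcal/mol at B3LYP-D3(BJ)/def2-SVP: this step's barrier moves by -3.0 kcal/mol between the two. The 210 steps of its class computed alike show -2.5 kcal/mol in the median for that change, eight of ten between -4.8 kcal/mol and -1.0 kcal/mol: this step lies inside that span. In eight of ten or more of these steps the class's median, added to the barrier at B3LYP/def2-SVP, gave the barrier at B3LYP-D3(BJ)/def2-SVP to within 2.3 kcal/mol: on a next step of the class computed alike allow for that much. On this step itself 29.5 kcal/mol with the median added gives 27.0 kcal/mol, 0.5 kcal/mol from the 26.5 kcal/mol at B3LYP-D3(BJ)/def2-SVP: within that allowance; taken as it is, the barrier at B3LYP/def2-SVP misses that at B3LYP-D3(BJ)/def2-SVP by 3.0 kcal/mol; this step is one of the 210 steps counted.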